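`C[SiH2:1][CH2:3][CH:8](F)[F:2]`

Silicon here, Si1, carries a methyl group and two hydrogens and is bonded to the methylene carbon C3. Next to C3 stands C8, which bears two fluorines and one hydrogen. So the silicon and the fluorines sit on neighbouring carbons, with F2 as the fluorine that reacts. The step as drawn is `C[SiH2:1][CH2:3][CH:8](F)[F:2]>>C[SiH2:1][F:2].F[CH:8]=[CH2:3]`. As drawn, from left to right, this step is a four-centre beta-elimination of a 2-substituted ethylsilane.

The drawing fixes the bonds in question. Si1-F2 forms, and Si1-C3 and C8-F2 break. C3-C8 rises to a double bond. Silicon keeps its methyl group and its two hydrogens, and the second fluorine stays on C8.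

The saddle point and the minima on both sides were optimised at B3LYP-D3(BJ)/def2-SVP. Two other levels, M06-2X/6-31G(d) and ωB97X-D/def2-TZVP, enter as single points on those same geometries. This leaves three questions open. How high is the barrier at the level of the optimisation? How far do the values at the other two levels lie from it? And what reaction energy does each level give for the two sides as drawn?

Unless something else is named, an energy here is an electronic energy at B3LYP-D3(BJ)/def2-SVP in the gas phase and a barrier is counted from the reactant at its lowest located minimum. For the level of the optimisation, the calculation gives a 41.0 kcal/mol barrier in electronic energy above the reactant at its lowest located minimum at B3LYP-D3(BJ)/def2-SVP in the gas phase. Beside it stands a reaction energy of -0.5 kcal/mol in electronic energy between the separate, relaxed molecules of the two sides at B3LYP-D3(BJ)/def2-SVP in the gas phase.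

What does M06-2X/6-31G(d) make of this saddle point? On those geometries the calculation yields a 44.3 kcal/mol barrier in electronic energy above the reactant at its lowest located minimum at M06-2X/6-31G(d)//B3LYP-D3(BJ)/def2-SVP in the gas phase. Going from B3LYP-D3(BJ)/def2-SVP to M06-2X/6-31G(d)//B3LYP-D3(BJ)/def2-SVP, in electronic energy in the gas phase, raises the barrier, counted from the reactant at its lowest located minimum, by 3.3 kcal/mol. For the two sides, the computed value is a reaction energy of 0.0 kcal/mol in electronic energy between the separate, relaxed molecules of the two sides at M06-2X/6-31G(d)//B3LYP-D3(BJ)/def2-SVP in the gas phase.

And what of ωB97X-D/def2-TZVP, on the same geometries? Here the calculation arrives at a 40.8 kcal/mol barrier in electronic energy above the reactant at its lowest located minimum at ωB97X-D/def2-TZVP//B3LYP-D3(BJ)/def2-SVP in the gas phase. Going from B3LYP-D3(BJ)/def2-SVP to ωB97X-D/def2-TZVP//B3LYP-D3(BJ)/def2-SVP, in electronic energy in the gas phase, moves the barrier, counted from the reactant at its lowest located minimum, by 0.2 kcal/mol: the two values count as about the same. The two sides of the step then stand apart by a reaction energy of -6.8 kcal/mol in electronic energy between the separate, relaxed molecules of the two sides at ωB97X-D/def2-TZVP//B3LYP-D3(BJ)/def2-SVP in the gas phase.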